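How high is the barrier for moving two hydrogens from `C=C[NH:9][NH2:5]` to `[CH:1]#[C:8]C`, and what does the transition state look like?

The forecaster could see the structures, the bonds that change, the level and the medium; it could see no number of the calculation. Partner A is `C=C[NH:9][NH2:5]`, which bears H9, N5, H5 and N9, and partner B is `[CH:1]#[C:8]C`, which bears C1 and C8. H9 leaves N9 for C8 and H5 leaves N5 for C1, so C8-H9 and C1-H5 form while H9-N9 and H5-N5 break. N9-N5 rises to a double bond, C8-C1 drops from a triple to a double bond, and the reacting atoms form a ring of six atoms at the transition state. C8 carries the methyl group, and N9 carries the vinyl group.

The forecaster reasoned that six electrons would move in a ring, and it expected a single step with both hydrogens in flight at once. The forecaster argued that forming a nitrogen-nitrogen double bond would give only a weak thermodynamic pull. It expected that weak pull to keep the barrier from being small. The vinyl group on N9 should help somewhat through conjugation with the new double bond. The two strong new carbon-hydrogen bonds should help as well. The forecaster judged that these aids would lower the barrier somewhat and that they could not make it small.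

For the transition state, the forecaster assumed that the step would be mildly favourable at best. It reasoned that the donor would have to be pushed a long way before the new nitrogen-nitrogen double bond paid off. It expected the nitrogen-hydrogen bonds to be appreciably stretched and the carbon-hydrogen bonds to be partly formed. Both transfers should lie near the middle of their paths. The forecaster concluded that the transition state would be central.

Now the calculation. The level is ωB97M-V/def2-TZVP//B3LYP-D3(BJ)/def2-SVP in the gas phase and the energies are given in electronic energy, unless something else is named; a barrier is counted from the separated molecules. For the overall change it has a reaction energy in electronic energy between the separate, relaxed molecules of the two sides at ωB97M-V/def2-TZVP//B3LYP-D3(BJ)/def2-SVP in the gas phase that comes to -9.1 kcal/mol. The climb can be split into the cost of bending each partner and what the bent partners regain from each other: the 51.3 kcal/mol of electronic energy to distort partner A, the 21.4 kcal/mol of electronic energy to distort partner B and the electronic interaction energy of -35.8 kcal/mol between them add up to the barrier of 36.9 kcal/mol in electronic energy above the separated molecules at B3LYP-D3(BJ)/def2-SVP in the gas phase. The barrier asked for in the question is a barrier in electronic energy above the separated molecules at ωB97M-V/def2-TZVP//B3LYP-D3(BJ)/def2-SVP in the gas phase that comes to 48.7 kcal/mol, and the blind forecast of 44.0 kcal/mol for the barrier in electronic energy above the separated molecules at ωB97M-V/def2-TZVP//B3LYP-D3(BJ)/def2-SVP in the gas phase came out 4.7 kcal/mol too low.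

Next come the bonds of the ring. The new bond to the terminal carbon ends as C1-H5 at 1.09 Å at the product end of the path. The optimised structure has C1-H5 at 1.55 Å at the transition state, and the forecast of 1.42 Å for C1-H5 came out 0.13 Å too short. The bond that H9 leaves begins as H9-N9 at 1.02 Å at the reactant end of the path. In the computed saddle structure there stands H9-N9 at 1.29 Å at the transition state; the forecast of 1.32 Å for H9-N9 came out 0.03 Å too long, which counts as a hit. The other two bonds of the ring complete the geometry with C8-H9 at 1.33 Å and H5-N5 at 1.15 Å.

Turning to the electrons, the gap from the HOMO of partner A to the LUMO of partner B at B3LYP-D3(BJ)/def2-SVP, 6.7 eV, is smaller than the gap from the HOMO of partner B to the LUMO of partner A at B3LYP-D3(BJ)/def2-SVP, 8.3 eV. For charges and for the progress of each bond, by bond order is meant the Wiberg bond order in the IAO basis, by charge the IAO charge, at B3LYP-D3(BJ)/def2-SVP. Across the ring, partner A has given up 0.15 e of charge at the transition state, and partner B has taken up 0.15 e of charge at the transition state. At the hydrogen that moves to C8, H9-N9 has made 49% of its change in bond order at the transition state, and C8-H9 has made 47% of its change in bond order. At the hydrogen that moves to C1, H5-N5 has made 30% of its change in bond order, and C1-H5 has made 28% of its change in bond order. The two bonds between the heavy atoms carry N9-N5 with a bond order of 1.27 and C8-C1 with a bond order of 2.30. Along the path the bonds change in one stage, with a synchronicity of 0.83 at the transition state. The four forming and breaking bonds have made 39% of their change in bond order on average at the transition state. The blind forecast that the transition state would be central does not hold: the saddle point is early.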